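Exam question: follow the step `c1ccc([N+:2](=[CH2:1])[O-:5])cc1.CC(=O)O[CH:7]=[CH2:8]>>CC(=O)O[C@H:7]1[CH2:1][N:2](c2ccccc2)[O:5][CH2:8]1` from the reactant end of its path to the product end, and state where the transition state lies, how far the bonds have come there and how high the barrier is.

Answer: in `c1ccc([N+:2](=[CH2:1])[O-:5])cc1` the carbon C1 is a bare methylene end, double-bonded to N2. N2 carries the formal positive charge and a phenyl ring, and its other neighbour, O5, carries the formal negative charge. So C1, N2 and O5 form a chain of three atoms, with the phenyl ring on the middle one. In `CC(=O)O[CH:7]=[CH2:8]` the double bond runs between C7 and C8. C7 bears the acetoxy group, joined through its ester oxygen, and C8 is a methylene end with no substituent.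

The step drawn here, read from left to right, is a 1,3-dipolar cycloaddition of a nitrone to an alkene.

The drawn product `CC(=O)O[C@H:7]1[CH2:1][N:2](c2ccccc2)[O:5][CH2:8]1` shows what has to change. C1-C7 forms and O5-C8 forms, two new bonds, and these close a five-membered ring of C1, N2, O5, C8 and C7. C1-N2 drops to a single bond, and C7-C8 drops to a single bond. The phenyl ring stays on N2, the acetoxy group stays on C7, and the formal charges on N2 and O5 are gone.

For the path itself, what follows is electronic energy at B3LYP-D3(BJ)/def2-SVP in the gas phase, with each barrier counted from the complex of the two partners, wherever nothing else is named. Bond orders are Wiberg bond orders in the IAO basis.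

The atoms to look at are C1 and C7, and O5 and C8. 1% of the way along the stretch of the path in which the bonds change, the electronic energy at B3LYP-D3(BJ)/def2-SVP in the gas phase lies 3.3 kcal/mol above the complex of the two partners; C1-C7 measures 2.67 Å (bond order 0.06), O5-C8 measures 2.58 Å (0.07).

Where on the path does the transition state lie? The transition state lies at 46% of the stretch of the path in which the bonds change.

How far have the bond changes come there? Judged by how far the bond changes have come at the transition state, 38% on average (under 40% early, over 60% late), the transition state is early; the per cent of the stretch says where it lies on the way, which is another measure.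

How high is the barrier? The calculation gives an 11.8 kcal/mol barrier at B3LYP-D3(BJ)/def2-SVP in the gas phase, in electronic energy, above the complex of the two partners. Next to it stands a 15.3 kcal/mol barrier at ωB97M-V/def2-TZVP//B3LYP-D3(BJ)/def2-SVP in the gas phase, in electronic energy, above the complex of the two partners.

At this transition state the reacting atoms form a ring of five atoms, in the endo arrangement. Along the path the bonds change in one stage.

The atoms to look at once more are C1 and C7, and O5 and C8, now on the product side of the transition state. 77% of the way along the stretch of the path in which the bonds change, the electronic energy at B3LYP-D3(BJ)/def2-SVP in the gas phase lies 2.9 kcal/mol below the complex of the two partners; C1-C7 measures 1.75 Å (bond order 0.82), O5-C8 measures 1.88 Å (0.69).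

The path goes on beyond the point at 77% of that stretch: the energy there is still 24.7 kcal/mol above the minimum at the product end of the path. For the step as a whole there is a reaction energy of -27.6 kcal/mol at B3LYP-D3(BJ)/def2-SVP in the gas phase, in electronic energy, between the minima at the two ends of the path.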